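Start with the drawn structures. Partner A is `N#CC[N:3]=[N+:8]=[N-:2]`, which bears N2, N3 and N8, and partner B is `[CH:4]#[C:7]c1ccc(F)cc1`, which bears C4 and C7. In partner A the azide nitrogen N3 carries a methylene group that ends in a cyano group, N8 is the middle nitrogen, and N2 is the free end. In partner B the alkyne carbon C7 carries the ring with fluorine at its far end, while C4 bears only a hydrogen. The whole step is `N#CC[N:3]=[N+:8]=[N-:2].Fc1ccc([C:7]#[CH:4])cc1>>N#CC[n:3]1[n:8][n:2][c:7](-c2ccc(F)cc2)[cH:4]1`. For the product `N#CC[n:3]1[cH:4][c:7](-c2ccc(F)cc2)[n:2][n:8]1` to appear, N3-C4 forms and N2-C7 forms, so a five-membered ring closes with the aryl group next to N2.

What would one say from the structures alone? The forecaster reasoned that no bond has to break outright, so the cost should lie in bending the azide and kinking the alkyne. It thought the cyanomethyl group would pull density out of the azide, and it thought the fluorinated aryl group could spread whatever charge builds at C7. The forecaster concluded that the barrier should be an ordinary one for an uncatalysed addition of this kind. It mistook N2 for the richer end of the azide, which is in fact the substituted nitrogen N3, and reasoned that the aryl group on C7 could take up density. The forecaster therefore expected N2-C7 to be the tighter and further developed contact, with N3-C4 trailing.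

Now the saddle point itself. In the optimised structure N2-C7 at the transition state, 2.25 Å, is longer than N3-C4, 2.18 Å. So the guess that N2-C7 would be the tighter contact does not hold. For the bond at the substituted nitrogen, the blind forecast of 2.30 Å for N3-C4 at the transition state is 0.12 Å longer than the calculated value and counts as a hit. The forecast of 2.21 Å for N2-C7 is 0.04 Å shorter than the calculated value and counts as a hit.

Distances are one yardstick and bond orders another; bond orders are Wiberg bond orders in the IAO basis and charges are IAO charges, at B3LYP-D3(BJ)/def2-SVP. By that yardstick the bond order of N3-C4 at the transition state, 0.28, and that of N2-C7, 0.27, are about the same. Regarding which bond is further on, the blind forecast that N2-C7 would be further along than N3-C4 at the transition state does not hold: at the transition state, N3-C4 and N2-C7 are about equally far along. Following the path through the saddle point, along the path N3-C4 and N2-C7 change together. As to where the saddle point lies between the two ends, on average the two forming bonds stand at 21% of their change in bond order at the transition state, and this is an early transition state.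

What does it cost to get there? A word on conventions: what follows is enthalpy at ωB97M-V/def2-TZVP on geometries from B3LYP-D3(BJ)/def2-SVP in the gas phase wherever nothing else is named, with each barrier counted from the complex of the two partners. The calculation finds a barrier in enthalpy above the complex of the two partners at ωB97M-V/def2-TZVP//B3LYP-D3(BJ)/def2-SVP in the gas phase that comes to 22.2 kcal/mol. Which partner pays for the bending? In the split of the electronic energy, the electronic distortion energy of partner A at B3LYP-D3(BJ)/def2-SVP in the gas phase, 17.4 kcal/mol, is larger than that of partner B, 9.0 kcal/mol. At the far end the ring closure comes with a reaction energy in enthalpy between the minima at the two ends of the path at ωB97M-V/def2-TZVP//B3LYP-D3(BJ)/def2-SVP in the gas phase that comes to -68.4 kcal/mol. On the height of the climb, the blind forecast of 25.5 kcal/mol for the barrier in enthalpy above the complex of the two partners at ωB97M-V/def2-TZVP//B3LYP-D3(BJ)/def2-SVP in the gas phase lies 3.3 kcal/mol over the calculated value.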